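`COC(=O)C[C@:6]1([C:1](C)=O)[CH:2]=[CH:5][CH:3]=[CH:4]1>>COC(=O)C[C:6]1=[CH:4][CH:3]=[CH:5][C@@H:2]1[C:1](C)=O`

`C[C:1](=O)[C@@:6]1(C2CCCC2)[CH:2]=[CH:5][CH:3]=[CH:4]1>>C[C:1](=O)[C@@H:2]1[C:6](C2CCCC2)=[CH:4][CH:3]=[CH:5]1`

Each of the two reactions drawn here, read from left to right, is a [1,5]-sigmatropic shift of an acyl group around a cyclopentadiene ring.

What stays the same in the (methoxycarbonyl)methyl member and the cyclopentyl member is the reacting core. Each reactant is a cyclopentadiene, a five-membered carbon ring with two double bonds, whose one saturated ring carbon carries an acetyl group and one further substituent. That saturated carbon is C6, and the acetyl group is attached to it through its carbonyl carbon, C1. The ring runs from C6 through C2, C5, C3 and C4 back to C6, with C2-C5 and C3-C4 drawn as its double bonds. In both reactions C1-C2 forms and C1-C6 breaks. The acetyl group thus passes from C6 to its ring neighbour C2. In the same step, C6-C4 rises to a double bond, C5-C3 rises to a double bond, C2-C5 drops to a single bond and C3-C4 drops to a single bond. The one group that is changed sits on C6, the atom whose bond to C1 breaks. In the (methoxycarbonyl)methyl member, C6 bears a methylene carbon that carries a methyl ester; in the cyclopentyl member, C6 bears a cyclopentyl ring. Each product is again a cyclopentadiene: C6 is now a double-bonded ring carbon that keeps the changed group, and C2 is a saturated ring carbon with one hydrogen and the acetyl group.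

No lower barrier is named where the two lie within 1.0 kcal/mol; the numbers compared are electronic energies in the gas phase; each structure is the one optimised at B3LYP-D3(BJ)/def2-SVP, whatever the level of its energy; for either member a barrier is the height above the reactant at its lowest located minimum.

The barriers at B3LYP/def2-SVP are 19.9 kcal/mol for the (methoxycarbonyl)methyl member and 17.9 kcal/mol for the cyclopentyl member; the cyclopentyl member's is the lower by 2.0 kcal/mol.

The (methoxycarbonyl)methyl member's barrier stands at 20.3 kcal/mol and the cyclopentyl member's at 19.8 kcal/mol at B3LYP-D3(BJ)/def2-SVP: the two lie 0.5 kcal/mol apart, too close to call.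

Going from B3LYP/def2-SVP to B3LYP-D3(BJ)/def2-SVP, the barrier of the (methoxycarbonyl)methyl member moves by +0.4 kcal/mol, that of the cyclopentyl member by +1.9 kcal/mol; the gap between the two, counted as the cyclopentyl member's barrier less the (methoxycarbonyl)methyl member's, changes from -2.0 kcal/mol to -0.5 kcal/mol, by 1.5 kcal/mol.

For the 155 pairs counted in this class, which 129 reactions make up, a gap moves by 0.3 kcal/mol in the median where a barrier moves by 0.6 kcal/mol (sizes alone), and by 0.6 kcal/mol or less in eight pairs of ten; where the gap is called at B3LYP/def2-SVP, in 65 pairs, the order holds at B3LYP-D3(BJ)/def2-SVP in 56, turns in none and is too close to call in 9; the count takes in this pair too.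

If a further pair of this class is in question, the gap at B3LYP/def2-SVP carries over to B3LYP-D3(BJ)/def2-SVP as it is, within 0.6 kcal/mol in eight cases of ten; a single barrier is another matter: its median move, 0.6 kcal/mol, is at least twice the gap's, 0.3 kcal/mol; these numbers are on the change of level alone, not on how true either level is.

The gap of this pair moves by 1.5 kcal/mol, which lies beyond the 0.6 kcal/mol that covers eight cases of ten; and the order that is called at B3LYP/def2-SVP cannot be called at B3LYP-D3(BJ)/def2-SVP.

How often such an estimate holds was counted on some computed cases of the class; for further cases it may hold less often.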